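`C/[CH:5]=[CH:3]/[CH2:7][O:6]/[CH:8]=[CH:2]/C(N)=O`

Six atoms carry every bond change in this rearrangement: C2, C8, O6, C7, C3 and C5, which at the saddle point form a ring of six atoms in a chair shape, with the s-cis arrangement. The reactant `C/[CH:5]=[CH:3]/[CH2:7][O:6]/[CH:8]=[CH:2]/C(N)=O` is an open chain. In it O6 links the methylene carbon C7 to the vinylic carbon C8; C8 is doubly bonded to C2, which bears the primary amide group, and C7 is attached to C3, which is doubly bonded to the methyl-bearing C5. The two ends of this chain of six atoms are C2 and C5.

Reading across to the product `C[C@@H:5]([CH:3]=[CH2:7])[C@@H:2](C(N)=O)[CH:8]=[O:6]`, the changes can be named one at a time. C2-C5 forms, and it joins the two carbons that become stereocentres. O6-C7 breaks. C8-O6 rises to a double bond, which leaves an aldehyde group. C7-C3 rises to a double bond, which leaves a terminal vinyl group. C2-C8 drops to a single bond, and C3-C5 drops to a single bond. One bond forms, one bond breaks, and four change their order within the same step.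

The drawn structures say what happens and leave the energies open. How high is the saddle point above the reactant? How does the product stand against the reactant? And how does each number depend on the level at which it is evaluated? One convention has to come ahead of the answers: energies are given in electronic energy at B3LYP-D3(BJ)/def2-SVP in the gas phase, unless something else is named, and a barrier is counted from the reactant at its lowest located minimum. The saddle point and the minima on both sides were optimised at that level, and every other level enters as a single point on those geometries.

At the geometry's own level the calculation finds a barrier in electronic energy above the reactant at its lowest located minimum at B3LYP-D3(BJ)/def2-SVP in the gas phase that comes to 26.5 kcal/mol. The accompanying balance of the step is a reaction energy in electronic energy between the separate, relaxed molecules of the two sides at B3LYP-D3(BJ)/def2-SVP in the gas phase that comes to -11.9 kcal/mol.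

The remaining levels are taken one after another. The next one yields a barrier in electronic energy above the reactant at its lowest located minimum at M06-2X/6-311+G(d,p)//B3LYP-D3(BJ)/def2-SVP in the gas phase that comes to 32.1 kcal/mol. As for the shift, going from B3LYP-D3(BJ)/def2-SVP to M06-2X/6-311+G(d,p)//B3LYP-D3(BJ)/def2-SVP, in electronic energy in the gas phase, raises the barrier, counted from the reactant at its lowest located minimum, by 5.6 kcal/mol. For the two sides of the step this level returns a reaction energy in electronic energy between the separate, relaxed molecules of the two sides at M06-2X/6-311+G(d,p)//B3LYP-D3(BJ)/def2-SVP in the gas phase that comes to -12.0 kcal/mol.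

A further evaluation on the same structures has a barrier in electronic energy above the reactant at its lowest located minimum at PBE0-D3(BJ)/def2-TZVP//B3LYP-D3(BJ)/def2-SVP in the gas phase that comes to 28.9 kcal/mol. Here going from B3LYP-D3(BJ)/def2-SVP to PBE0-D3(BJ)/def2-TZVP//B3LYP-D3(BJ)/def2-SVP, in electronic energy in the gas phase, raises the barrier, counted from the reactant at its lowest located minimum, by 2.4 kcal/mol. Its value for reactant against product is a reaction energy in electronic energy between the separate, relaxed molecules of the two sides at PBE0-D3(BJ)/def2-TZVP//B3LYP-D3(BJ)/def2-SVP in the gas phase that comes to -11.1 kcal/mol.

The last level considered for this saddle point provides a barrier in electronic energy above the reactant at its lowest located minimum at ωB97M-V/def2-TZVP//B3LYP-D3(BJ)/def2-SVP in the gas phase that comes to 32.0 kcal/mol. Against the geometry's own level, going from B3LYP-D3(BJ)/def2-SVP to ωB97M-V/def2-TZVP//B3LYP-D3(BJ)/def2-SVP, in electronic energy in the gas phase, raises the barrier, counted from the reactant at its lowest located minimum, by 5.5 kcal/mol. The corresponding energy of the step is a reaction energy in electronic energy between the separate, relaxed molecules of the two sides at ωB97M-V/def2-TZVP//B3LYP-D3(BJ)/def2-SVP in the gas phase that comes to -12.7 kcal/mol.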